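`O=c1o[cH:6][cH:5][cH:3][cH:1]1.C[Si](C)(C)O[CH:4]=[CH2:7]>>C[Si](C)(C)O[C@@H:4]1[C@@H:6]2OC(=O)[C@@H:1]([CH:3]=[CH:5]2)[CH2:7]1`

`O=c1o[cH:6][cH:5][cH:3][cH:1]1.N#Cc1ccc([CH:4]=[CH2:7])cc1>>N#Cc1ccc([C@@H:4]2[C@@H:6]3OC(=O)[C@@H:1]([CH:3]=[CH:5]3)[CH2:7]2)cc1`

Each of the two reactions drawn here, read from left to right, is a Diels-Alder reaction of a 2-pyrone with an alkene.

Same in both: the diene is the pyrone, a six-membered ring of one oxygen and five carbons, with a carbonyl carbon next to the ring oxygen. Going round from that oxygen, the ring runs C6, C5, C3, C1 and back to the carbonyl carbon, so C6 and C1 are the two ends of the diene. The partner in each reaction is a monosubstituted alkene, with a methylene end C7 and a substituted end C4. Two bonds form, C1-C7 and C6-C4, and no bond breaks as drawn. C7-C4 drops to a single bond, C1-C3 and C5-C6 drop to single bonds, and C3-C5 rises to a double bond.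

The one group that changes sits on C4, an atom that gains a bond. In the trimethylsiloxy member, C4 carries an oxygen bonded to silicon, and the silicon bears three methyl groups. In the 4-cyanophenyl member, C4 carries a benzene ring, with the cyano group on the ring carbon opposite the one bonded to C4. Each product is a bridged bicyclic lactone: C1 and C6 are the bridgeheads, linked by three two-atom bridges, namely C3-C5 with its double bond, the ester group, and C7-C4 with the varied group still on C4.

A gap is called only where it is larger than 1.0 kcal/mol; the level and the medium stay the same throughout: B3LYP-D3(BJ)/def2-SVP, in the gas phase; no structure is optimised anew for the other kind of energy: geometries and harmonic frequencies are those of B3LYP-D3(BJ)/def2-SVP; a barrier means, for both members, the height above the separated molecules; the free energies are for 298.15 K, each molecule taken as an ideal gas at 1 atm; from two separated molecules a barrier in free energy also counts the free motion that is lost when the two move as one at the saddle point, which the electronic energy leaves out.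

In electronic energy one finds a barrier of 17.1 kcal/mol for the trimethylsiloxy member and of 14.8 kcal/mol for the 4-cyanophenyl member: the 4-cyanophenyl member has the lower barrier, by 2.3 kcal/mol.

In free energy the barrier is 33.6 kcal/mol for the trimethylsiloxy member and 30.4 kcal/mol for the 4-cyanophenyl member; the gap is 3.2 kcal/mol, and the lower barrier is the 4-cyanophenyl member's.

Between electronic energy and free energy the two barriers move by +16.5 kcal/mol (the trimethylsiloxy member) and +15.6 kcal/mol (the 4-cyanophenyl member); the 4-cyanophenyl member's barrier less the trimethylsiloxy member's makes a gap of -2.3 kcal/mol before the change and of -3.2 kcal/mol after, a move of 0.9 kcal/mol.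

Across 183 counted pairs of 132 reactions in this class, a gap moves by 0.4 kcal/mol in the median where a barrier moves by 15.0 kcal/mol (sizes alone), and by 0.7 kcal/mol or less in eight pairs of ten; the order that is called in electronic energy, in 132 pairs, stands in free energy in 119, is turned round in 1 and is too close to call in 12; this pair is among those counted.

Turning to a further pair of the class, the gap in electronic energy carries over to free energy as it is, within 0.7 kcal/mol in eight cases of ten; a single barrier is another matter: its median move, 15.0 kcal/mol, is at least twice the gap's, 0.4 kcal/mol; how true the harmonic treatment is lies outside these numbers.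

Here the gap moves by 0.9 kcal/mol, which is beyond the allowance of 0.7 kcal/mol; the 4-cyanophenyl member has the lower barrier in electronic energy and in free energy alike: the order holds.

How often such an estimate holds was counted on some computed cases of the class; for further cases it may hold less often.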